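The forecaster could see the drawn structures, the list of bonds that change, the level of theory and the medium; it saw no energy, no length and no bond order from the calculation. The reaction is `Br[C:1]#[N+:9][O-:5].O=C(C1CC1)[CH:7]=[CH2:6]>>O=C(C1CC1)[C@@H:7]1[O:5][N:9]=[C:1](Br)[CH2:6]1`. As to the names used below, partner A is `[O-:5][N+:9]#[C:1]Br`, which bears C1, O5 and N9, and partner B is `[CH2:6]=[CH:7]C(=O)C1CC1`, which bears C6 and C7. In partner A a bromine atom sits on C1, C1 is drawn with a triple bond to N9, and N9 carries a formal positive charge next to the formally negative O5. In partner B the methylene carbon C6 is drawn with a double bond to C7, and C7 bears a carbonyl group whose other substituent is a cyclopropyl ring. C1-C6 forms and O5-C7 forms, so the ring of the product contains C1, C6, C7, O5 and N9. In the drawn product C1-N9 drops to a double bond and C6-C7 drops to a single bond. The path treated here is the one with the carbonyl group s-cis to the reacting double bond.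

From these structures the forecaster reasoned that the three-atom unit of the bromine-bearing molecule would add across the alkene through one transition state. It reasoned that the acyl group should polarise the alkene, and that the terminal carbon should then be the end that engages the dipole carbon. The forecaster argued that bromine should make that dipole carbon the more electrophilic terminus, so the strongest orbital interaction was expected between the two carbon atoms. The new carbon-carbon contact was therefore expected to be the tighter one at the saddle point, while the oxygen terminus was expected to stand at a greater distance from the acyl-bearing carbon. The forecaster judged additions of this kind to be facile, and it expected a correspondingly low barrier in electronic energy. The forecaster inferred that both new bonds would still be long and that the skeletons of the reactants would be only mildly distorted, so the transition state should lie early.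

The optimised saddle point is a ring of five reacting atoms, characterised by a single imaginary frequency of 350i cm-1. The carbon-carbon contact comes out with C1-C6 at 2.24 Å at the transition state, against C1-C6 at 1.50 Å at the product end of the path. For this distance, the blind forecast of 2.18 Å for C1-C6 at the transition state came out 0.06 Å too short, which counts as a hit. The oxygen end of partner A approaches the substituted alkene carbon, and the geometry has O5-C7 at 2.48 Å, to be set beside O5-C7 at 1.45 Å at the product end of the path. The blind forecast of 2.45 Å for O5-C7 at the transition state came out 0.03 Å too short, which counts as a hit.

How much bonding these distances carry is a matter of bond orders; here charges are IAO charges and bond orders are Wiberg bond orders in the IAO basis, at B3LYP-D3(BJ)/def2-SVP. In the calculation C1-C6 stands at 26% of its change in bond order at the transition state, and O5-C7 stands at 16% of its change in bond order. For the three other bonds of the ring, the saddle point shows a C1-N9 bond order of 2.08, a C6-C7 bond order of 1.66 and an O5-N9 bond order of 1.44. Over the pair of new bonds, the two forming bonds have made 21% of their change in bond order on average. Regarding the place of the saddle point on the path, the blind forecast that the transition state would be early holds: the saddle point is early.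

The energies remain, and for them energies are given in electronic energy at ωB97M-V/def2-TZVP//B3LYP-D3(BJ)/def2-SVP in the gas phase, unless something else is named, and a barrier is counted from the separated molecules. The cost of reaching the saddle-point geometry can be divided between the two molecules and their mutual attraction: the 11.8 kcal/mol of electronic energy to distort partner A, the 2.1 kcal/mol of electronic energy to distort partner B and the electronic interaction energy of -12.3 kcal/mol between them add up to the barrier of 1.6 kcal/mol in electronic energy above the separated molecules at B3LYP-D3(BJ)/def2-SVP in the gas phase. The two shares of the deformation differ, since the electronic distortion energy of partner B at B3LYP-D3(BJ)/def2-SVP in the gas phase, 2.1 kcal/mol, is smaller than that of partner A, 11.8 kcal/mol. A continuum solvent was also tried on the same geometries, and going from the gas phase to a conductor-like polarizable continuum model of acetonitrile at B3LYP-D3(BJ)/def2-SVP, in electronic energy, raises the barrier, counted from the separated molecules, by 1.6 kcal/mol. The ring closure ends at the product with a -57.9 kcal/mol reaction energy in electronic energy between the separate, relaxed molecules of the two sides at ωB97M-V/def2-TZVP//B3LYP-D3(BJ)/def2-SVP in the gas phase. The height of the saddle point depends on the functional and the basis set: with the saddle point and the minima on both sides kept as optimised at B3LYP-D3(BJ)/def2-SVP, the barrier in electronic energy above the separated molecules in the gas phase comes to 1.6 kcal/mol at B3LYP-D3(BJ)/def2-SVP, 3.6 kcal/mol at B3LYP-D3(BJ)/def2-TZVP, 5.4 kcal/mol at M06-2X/6-31G(d), 6.2 kcal/mol at ωB97X-D/def2-SVP and 6.5 kcal/mol at ωB97M-V/def2-TZVP. On that last value, the blind forecast of 11.0 kcal/mol for the barrier in electronic energy above the separated molecules at ωB97M-V/def2-TZVP//B3LYP-D3(BJ)/def2-SVP in the gas phase came out 4.5 kcal/mol too high.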